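`COC/[CH:5]=[CH:3]/[CH:7]=[CH:6]/C.FC(F)[CH:8]=[O:9]`

Start with what the drawing gives you. C5 carries a methoxymethyl group, C6 carries a methyl group, and C8, the aldehyde carbon, carries a difluoromethyl group and is doubly bonded to O9. Here is the reaction as drawn: `COC/[CH:5]=[CH:3]/[CH:7]=[CH:6]/C.FC(F)[CH:8]=[O:9]>>COC[C@@H:5]1[CH:3]=[CH:7][C@H:6](C)[C@@H:8](C(F)F)[O:9]1`. As drawn, from left to right, this step is a hetero-Diels-Alder reaction of a diene with a heterodienophile.

Which bonds change? C6-C8 forms and C5-O9 forms, closing a ring of six atoms. C3-C7 rises to a double bond. C3-C5 drops to a single bond, C6-C7 drops to a single bond, and C8-O9 drops to a single bond.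

What would you expect from these structures alone? The forecaster reasoned that the difluoromethyl group would pull electron density out of the carbonyl. The methyl and methoxymethyl groups should act as mild donors and should speed the addition. The forecaster guessed a figure for the barrier from these effects. The forecaster argued that a carbonyl pi bond would be much stronger than an alkene pi bond. It reasoned that the step would therefore release less energy than an all-carbon counterpart. The forecaster guessed a figure for that release too.

So how high is the climb? Unless something else is named, barriers are counted from the separated molecules and given in electronic energy, in the gas phase, at ωB97M-V/def2-TZVP//B3LYP-D3(BJ)/def2-SVP. The reacting atoms form a ring of six atoms at the transition state, in the exo arrangement. For this saddle point the calculation finds a barrier that comes to 19.4 kcal/mol in electronic energy above the separated molecules at ωB97M-V/def2-TZVP//B3LYP-D3(BJ)/def2-SVP in the gas phase. The blind forecast of 25.0 kcal/mol for the barrier in electronic energy above the separated molecules at ωB97M-V/def2-TZVP//B3LYP-D3(BJ)/def2-SVP in the gas phase was 5.6 kcal/mol too high.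

What happens when you leave the bare electronic energy behind? Next comes a barrier that comes to 21.6 kcal/mol in electronic energy with zero-point energy above the separated molecules at ωB97M-V/def2-TZVP//B3LYP-D3(BJ)/def2-SVP in the gas phase. After that stands a barrier that comes to 20.6 kcal/mol in enthalpy above the separated molecules at ωB97M-V/def2-TZVP//B3LYP-D3(BJ)/def2-SVP in the gas phase.

The free energy of activation is the difference in Gibbs free energy between the transition state and the separated molecules, at a given temperature and standard state. For this step you get a barrier that comes to 35.9 kcal/mol in free energy (harmonic, 1 atm) above the separated molecules at ωB97M-V/def2-TZVP//B3LYP-D3(BJ)/def2-SVP in the gas phase. The treatment of the low modes brings a barrier that comes to 36.2 kcal/mol in free energy (low modes after Grimme, 1 atm) above the separated molecules at ωB97M-V/def2-TZVP//B3LYP-D3(BJ)/def2-SVP in the gas phase. The change of standard state brings a barrier that comes to 34.0 kcal/mol in free energy (harmonic, 1 M) above the separated molecules at ωB97M-V/def2-TZVP//B3LYP-D3(BJ)/def2-SVP in the gas phase. With both changes in place you have a barrier that comes to 34.4 kcal/mol in free energy (low modes after Grimme, 1 M) above the separated molecules at ωB97M-V/def2-TZVP//B3LYP-D3(BJ)/def2-SVP in the gas phase.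

Now keep the structures and change the method. On the geometries optimised at B3LYP-D3(BJ)/def2-SVP, the saddle point's and those of the minima on both sides, the barrier in electronic energy above the separated molecules in the gas phase comes to 11.1 kcal/mol at B3LYP-D3(BJ)/def2-SVP, 16.8 kcal/mol at M06-2X/6-311+G(d,p), 18.9 kcal/mol at ωB97X-D/6-311+G(d,p), 15.4 kcal/mol at ωB97X-D/def2-SVP and 19.4 kcal/mol at ωB97M-V/def2-TZVP. How far does each step away from the geometry's own level go? Take the first comparison: from B3LYP-D3(BJ)/def2-SVP to M06-2X/6-311+G(d,p)//B3LYP-D3(BJ)/def2-SVP the barrier, counted from the separated molecules, rises by 5.7 kcal/mol; both barriers are in electronic energy in the gas phase. Then from B3LYP-D3(BJ)/def2-SVP to ωB97X-D/6-311+G(d,p)//B3LYP-D3(BJ)/def2-SVP the barrier, counted from the separated molecules, rises by 7.8 kcal/mol; both barriers are in electronic energy in the gas phase. And finally, from B3LYP-D3(BJ)/def2-SVP to ωB97X-D/def2-SVP//B3LYP-D3(BJ)/def2-SVP the barrier, counted from the separated molecules, rises by 4.3 kcal/mol; both barriers are in electronic energy in the gas phase.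

What about a surrounding medium? Take acetonitrile first: going from the gas phase to a conductor-like polarizable continuum model of acetonitrile at B3LYP-D3(BJ)/def2-SVP, in electronic energy, raises the barrier, counted from the separated molecules, by 1.6 kcal/mol. With the other model, going from the gas phase to the SMD (solvation model based on density) continuum model of acetonitrile at B3LYP-D3(BJ)/def2-SVP, in electronic energy, raises the barrier, counted from the separated molecules, by 2.1 kcal/mol. Now toluene: going from the gas phase to a conductor-like polarizable continuum model of toluene at B3LYP-D3(BJ)/def2-SVP, in electronic energy, moves the barrier, counted from the separated molecules, by 0.9 kcal/mol: the two values count as about the same. And with its other model, going from the gas phase to the SMD (solvation model based on density) continuum model of toluene at B3LYP-D3(BJ)/def2-SVP, in electronic energy, raises the barrier, counted from the separated molecules, by 1.6 kcal/mol.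

Where does the step lead? The molecules reach a reaction energy of -32.8 kcal/mol in electronic energy between the separate, relaxed molecules of the two sides at ωB97M-V/def2-TZVP//B3LYP-D3(BJ)/def2-SVP in the gas phase. The blind forecast of -17.0 kcal/mol for the reaction energy in electronic energy between the separate, relaxed molecules of the two sides at ωB97M-V/def2-TZVP//B3LYP-D3(BJ)/def2-SVP in the gas phase was 15.8 kcal/mol too high. The path shows a reaction energy of -30.4 kcal/mol in electronic energy between the minima at the two ends of the path at ωB97M-V/def2-TZVP//B3LYP-D3(BJ)/def2-SVP in the gas phase. The geometry's own level gives a reaction energy of -26.6 kcal/mol in electronic energy between the minima at the two ends of the path at B3LYP-D3(BJ)/def2-SVP in the gas phase.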